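The forecaster could see the two drawn molecules, the isoxazole they give, the list of bonds that change, and the method to be used. It could see no energy, no distance and no bond order from the calculation. To fix the names: partner A is `CC(=O)[C:5]#[N+:4][O-:1]`, which bears O1, N4 and C5, and partner B is `[CH:9]#[C:6][Si](C)(C)C`, which bears C6 and C9. In partner A an acetyl group stands on C5, and C5, N4 and O1 follow one another in a chain with a formal positive charge on N4 and a formal negative one on O1. In partner B the trimethylsilyl group stands on C6, while C9 carries only a hydrogen. C5-C9 forms and O1-C6 forms, so a five-membered ring closes in the product.

What did the forecaster make of the two new bonds? The forecaster reasoned that the acetyl group would pull electron density out of partner A and make C5 its electrophilic end. It thought that C9 would be the open carbon of partner B and, probably mistakenly, the nucleophilic one, which in a silylalkyne is usually the silyl-bearing carbon. The carbon-carbon contact was therefore expected to be the tighter of the two at the saddle point. The oxygen-carbon contact was expected to stay longer, since O1 would have to approach the carbon that bears the silyl group.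

How far along did it place the transition state? The forecaster judged that both new bonds would still be long compared with their final lengths. It assumed that both partners would keep most of their linear shape. It also expected the reaction to release a great deal of free energy, and it concluded that the transition state should be early.

How high did it put the barrier? The forecaster reasoned that the electronic barrier would be moderate for a reasonably matched pair of partners. It expected that bringing two molecules together would add an entropic penalty, and that the silyl group would add some cost at the oxygen-carbon contact.

Now the computed geometry. The reacting atoms form a ring of five atoms at the saddle point, which has a single imaginary frequency of 368i cm-1. The carbon-carbon contact comes first: the optimised structure has a C5-C9 distance of 2.14 Å at the transition state. For this bond, the forecast of 2.20 Å for C5-C9 is 0.06 Å longer than the calculated value and counts as a hit.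

The other contact joins O1 to the silyl-bearing carbon. Here the calculation finds an O1-C6 distance of 2.78 Å. The forecast of 2.50 Å for O1-C6 is 0.28 Å shorter than the calculated value.

How far have the bonds come in terms of bond order? A word on definitions is needed: the bond orders are of Wiberg's kind, in the IAO basis and the charges are IAO charges, at B3LYP-D3(BJ)/def2-SVP. By that count C5-C9 stands at 21% of its change in bond order at the transition state, and O1-C6 stands at 10% of its change in bond order. For the pair, the two forming bonds have made 16% of their change in bond order on average. On the place of the saddle point along the path, the blind forecast that the transition state would be early holds: the transition state is early.

What remains is the height of the climb. The convention is this: barriers are counted from the separated molecules; unless something else is named they are given in free energy (low modes after Grimme, 1 atm), in the gas phase, at ωB97X-D/def2-TZVP//B3LYP-D3(BJ)/def2-SVP. The product side lies at a reaction energy of -61.4 kcal/mol in free energy (low modes after Grimme, 1 atm) between the separate, relaxed molecules of the two sides at ωB97X-D/def2-TZVP//B3LYP-D3(BJ)/def2-SVP in the gas phase. The step itself has a 22.8 kcal/mol barrier in free energy (low modes after Grimme, 1 atm) above the separated molecules at ωB97X-D/def2-TZVP//B3LYP-D3(BJ)/def2-SVP in the gas phase. As to that height, the blind forecast of 24.0 kcal/mol for the barrier in free energy (low modes after Grimme, 1 atm) above the separated molecules at ωB97X-D/def2-TZVP//B3LYP-D3(BJ)/def2-SVP in the gas phase lies 1.2 kcal/mol over the calculated value and counts as a hit.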